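`F/[CH:1]=[CH:9]/[CH:8]=[CH2:3].O=C1C=C(Br)C(=O)[CH:2]=[CH:4]1>>O=C1C=C(Br)C(=O)[C@@H:2]2[CH2:3][CH:8]=[CH:9][C@H:1](F)[C@H:4]12`

`FC(F)(F)/[CH:1]=[CH:9]/[CH:8]=[CH2:3].O=C1C=C(Br)C(=O)[CH:2]=[CH:4]1>>O=C1C=C(Br)C(=O)[C@@H:2]2[CH2:3][CH:8]=[CH:9][C@H:1](C(F)(F)F)[C@H:4]12`

Each of the two reactions drawn here, read from left to right, is a Diels-Alder reaction.

Same in both: the dienophile, a benzoquinone, which is a six-carbon ring with two carbonyl groups across from each other and one bromine on a ring carbon. Its reacting double bond is C2-C4, with a hydrogen on each end; the bromine stands on the ring's other carbon-carbon double bond, which stays untouched. Also the same: the four-carbon diene chain, running C3, C8, C9, C1, with its double bonds at C3-C8 and C9-C1. C3 is a bare methylene end.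

Bond changes, alike for both reactions: C3-C2 forms and C1-C4 forms. No bond breaks outright. C3-C8 drops to a single bond, C9-C1 drops to a single bond, C2-C4 drops to a single bond, and C8-C9 rises to a double bond.

The one change is the group on C1. In the fluoro member, C1 carries a fluorine atom; in the trifluoromethyl member, it carries a trifluoromethyl group, attached through that group's carbon. Either way, the group stands directly on an atom that gains a new bond.

Products: each is a fused bicycle. A new six-membered ring, C2, C3, C8, C9, C1, C4, shares C2-C4 with the quinone ring, which keeps both carbonyls and the bromine. C1 is now a ring carbon bearing the group, bonded to C4.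

Two barriers that lie 1.0 kcal/mol or less apart count as too close to call; for either member a barrier is the height above the separated molecules; each structure is the one optimised in the gas phase, with the solvent model added by a single-point calculation; the barriers are given in electronic energy, all of them at B3LYP-D3(BJ)/def2-SVP.

In the gas phase, the fluoro member has a barrier of 6.4 kcal/mol and the trifluoromethyl member one of 7.7 kcal/mol: the two lie 1.3 kcal/mol apart, and the fluoro member has the lower barrier.

The fluoro member comes to a barrier of 5.3 kcal/mol in a conductor-like polarizable continuum model of toluene, the trifluoromethyl member to one of 6.8 kcal/mol; between the two lies a gap of 1.5 kcal/mol, the fluoro member being the lower.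

From the gas phase to the conductor-like model of toluene the fluoro member's barrier moves by -1.1 kcal/mol and the trifluoromethyl member's by -0.9 kcal/mol; taken as the trifluoromethyl member's barrier less the fluoro member's, the gap is +1.3 kcal/mol in the gas phase and +1.5 kcal/mol in the conductor-like model of toluene, a move of 0.2 kcal/mol.

For the 3,493 pairs counted in this class, which 3,736 reactions make up, 0.4 kcal/mol is the median size of a barrier's move and 0.2 kcal/mol that of a gap's; eight of ten gaps move by 0.5 kcal/mol or less; among the 2,041 pairs with a called gap in the gas phase the order is the same in the conductor-like model of toluene for 1,891, the other way round for none and too close to call for 150; this pair is one of those counted.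

Should a further pair of this class come up, the gap in the gas phase stands for the gap in the conductor-like model of toluene, give or take 0.5 kcal/mol in eight cases of ten; a single barrier is another matter: its median move, 0.4 kcal/mol, is at least twice the gap's, 0.2 kcal/mol; how true the continuum model is lies outside these numbers.

For this pair the gap's move is 0.2 kcal/mol: within the 0.5 kcal/mol that covers eight cases of ten; the order of the two holds, with the fluoro member the lower in the gas phase as in the conductor-like model of toluene.

How often such an estimate holds was counted on some computed cases of the class; for further cases it may hold less often.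

The gas-phase barriers are better taken from ωB97M-V/def2-TZVP, which on the same geometries gives 13.3 kcal/mol for the fluoro member and 15.4 kcal/mol for the trifluoromethyl member.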